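First look at the structures: `C[C:8](C)=[CH2:7].O=[C:9]1CC[CH2:3]1>>C[C:8]1(C)[CH2:7][C:9](=O)CC[CH2:3]1`. The forecaster thought of this as a ring expansion, with the double bond of the alkene pushing into one ring bond of the ketone in a single concerted event. Partner A is `O=[C:9]1CC[CH2:3]1`, which bears C3 and C9, and partner B is `[CH2:7]=[C:8](C)C`, which bears C7 and C8. C9 is the carbonyl carbon and C3 is a ring methylene joined to it, while C7 is the methylene end of the alkene and C8 is the end that bears the two methyl groups. Anyone can read the bond changes off the drawing. C3-C9 breaks, C7-C9 forms and C8-C3 forms, while C8-C7 drops to a single bond. The four-membered ring of partner A ends up as a six-membered ring that keeps its ketone and carries two methyl groups on C8.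

The forecaster reasoned that a four-centre change of this kind would be thermally unfavourable when all the bonds change at once. It argued that the two methyl groups on C8 would pay back part of that cost by stabilising positive character there. The forecaster inferred the height of the barrier from those two effects. On the lengths, the forecaster reasoned that C9 would be the electrophilic end of the breaking bond and that C7 would be the nucleophilic end of the alkene. The forecaster expected C7-C9 to be partly formed at the saddle point, at a distance close to that of the stretched ring bond. It reasoned that C3-C9 would have to lengthen a good deal before the new bonds could form. It judged that one bond would be largely broken, that a second would be half formed and that the third would have barely begun. The forecaster concluded that such a saddle point would sit midway along the reaction and would count as central.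

Now the optimised structures. The calculation locates a saddle point with a single imaginary frequency of 688i cm-1, and the path has a single stage. Take the new bond at the carbonyl carbon. For this bond, the path ends with C7-C9 at 1.51 Å at the product end of the path, and the saddle point has C7-C9 at 1.64 Å at the transition state. The forecast of 2.10 Å for C7-C9 was 0.46 Å too long. The ring bond that has to go comes next. It starts from C3-C9 at 1.53 Å at the reactant end of the path, and the saddle point has C3-C9 at 1.87 Å at the transition state. The forecast of 2.15 Å for C3-C9 was 0.28 Å too long. The third bond completes the set, with C8-C3 at 2.53 Å and C8-C3 at 1.56 Å at the product end of the path.

Lengths alone leave open how far each bond has come, and a chemist turns to bond orders for that. Here bond orders are Wiberg bond orders in the IAO basis and charges are IAO charges, at B3LYP-D3(BJ)/def2-SVP. The saddle point carries C7-C9 with a bond order of 0.76 at the transition state, C3-C9 with a bond order of 0.60 and C8-C3 with a bond order of 0.18. The old double bond shows C8-C7 with a bond order of 1.15. Counted as progress, C7-C9 stands at 77% of its change in bond order, C3-C9 stands at 37% of its change in bond order and C8-C3 stands at 18% of its change in bond order. So C3-C9 is less broken, and C7-C9 more fully formed, than the forecaster judged. The three forming and breaking bonds have made 44% of their change in bond order on average. The blind forecast that the transition state would be central holds: the saddle point is central. On the sequence of events, along the path C7-C9 changes before C3-C9, and along the path C8-C3 lags behind C7-C9. The forecaster's guess that C3-C9 would change first does not hold. Turning to the motion itself, C3-C9 makes up 68% of the stretching of the three forming and breaking bonds in the imaginary mode, C7-C9 makes up 22% of the stretching of the three forming and breaking bonds in the imaginary mode and C8-C3 makes up 10% of the stretching of the three forming and breaking bonds in the imaginary mode. Between the two molecules, partner A has taken up 0.31 e of charge at the transition state, and partner B has given up 0.31 e of charge at the transition state.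

Then the price of reaching this structure. Barriers are counted from the separated molecules; unless something else is named they are given in electronic energy, in the gas phase, at ωB97M-V/def2-TZVP//B3LYP-D3(BJ)/def2-SVP. Broken into its parts, the 46.8 kcal/mol of electronic energy to distort partner A, the 20.9 kcal/mol of electronic energy to distort partner B and the electronic interaction energy of -19.2 kcal/mol between them add up to the barrier of 48.5 kcal/mol in electronic energy above the separated molecules at B3LYP-D3(BJ)/def2-SVP in the gas phase. Last comes the height of the climb itself. With the saddle point and the minima on both sides kept as optimised at B3LYP-D3(BJ)/def2-SVP, the barrier in electronic energy above the separated molecules in the gas phase comes to 48.5 kcal/mol at B3LYP-D3(BJ)/def2-SVP, 53.5 kcal/mol at M06-2X/def2-TZVP and 53.6 kcal/mol at ωB97M-V/def2-TZVP. The blind forecast of 58.0 kcal/mol for the barrier in electronic energy above the separated molecules at ωB97M-V/def2-TZVP//B3LYP-D3(BJ)/def2-SVP in the gas phase was 4.4 kcal/mol too high.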